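`C[N+:4]([B-:2](F)(F)[CH2:9][CH:3]=[CH2:1])=[C:5](C)C>>C[N:4]([B:2](F)F)[C:5](C)(C)[CH2:1][CH:3]=[CH2:9]`

`CC[N+:4]([B-:2](F)(F)[CH2:9][CH:3]=[CH2:1])=[C:5](C)C>>CC[N:4]([B:2](F)F)[C:5](C)(C)[CH2:1][CH:3]=[CH2:9]`

Taken from left to right as drawn, each of the two reactions is a transfer of the allyl group from boron to the imine carbon within the adduct of an allylborane with an imine, over a ring of six, giving an aminoborane.

In both reactions the labels mark the same six atoms, B2, N4, C5, C9, C3 and C1, and the same bonds change. The first reaction drawn is the methyl member, the second the ethyl member. On the left-hand side of each stands one neutral adduct with two formal charges. B2 carries the formal negative charge and is bonded to two fluorine atoms, to N4 and to the allyl chain through C9. N4 carries the formal positive charge and is double-bonded to C5, which bears two methyl groups. In the chain, C9 is the methylene carbon on B2, and the double bond joins C3 to the methylene end C1. On the right-hand side of each stands an uncharged aminoborane, in which C5 is bonded to N4, to its two methyl groups and to C1. The new bond is C1-C5, and C9-B2 is lost. C1-C3 drops to a single bond, C3-C9 rises to a double bond, and N4-C5 drops to a single bond. The one changed group is the group on N4: methyl in the methyl member, ethyl in the ethyl member. On both sides it sits on N4, itself an atom whose bonds change.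

Either member's reaction energy is a difference between the reactant and the product, each at its lowest located minimum: right-hand side less left-hand side; only the level changes; the reaction energies stay electronic and in the gas phase; two reaction energies within 1.0 kcal/mol of each other are too close to call; otherwise the more negative one is named as the lower; at neither level is a structure relaxed again: reactants and products stand as optimised at B3LYP-D3(BJ)/def2-SVP.

The methyl member's reaction energy at B3LYP-D3(BJ)/def2-SVP amounts to -13.4 kcal/mol, the ethyl member's to -12.7 kcal/mol: a difference of 0.7 kcal/mol, too close to call.

For the reaction energy at ωB97M-V/def2-TZVP the calculation returns -14.8 kcal/mol for the methyl member and -13.6 kcal/mol for the ethyl member: a difference of 1.2 kcal/mol, and the methyl member lies lower.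

The ethyl member's reaction energy less the methyl member's equals the energy of an exchange on paper, in which the ethyl member's reaction runs forwards and the methyl member's backwards.

The step from B3LYP-D3(BJ)/def2-SVP to ωB97M-V/def2-TZVP changes the reaction energy of the methyl member by -1.4 kcal/mol and that of the ethyl member by -0.9 kcal/mol; the difference was +0.7 kcal/mol and becomes +1.2 kcal/mol: a change of 0.5 kcal/mol.

From 134 reactions of this class 182 pairs were formed and counted: this change of level shifts a reaction energy by 0.6 kcal/mol and the difference within a pair by 0.6 kcal/mol, median sizes; in eight pairs out of ten the difference changes by at most 1.0 kcal/mol; a lower member can be named at B3LYP-D3(BJ)/def2-SVP in 102 pairs: at ωB97M-V/def2-TZVP the same member is lower in 89, the other in none, and the call is too close in 13; this pair was itself counted for the class.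

For a pair of the class that was not counted, carry the difference at B3LYP-D3(BJ)/def2-SVP over unchanged; eight times out of ten the difference at ωB97M-V/def2-TZVP lies within 1.0 kcal/mol of that; in 89 of the 102 ranked pairs the lower member stays the same; single reaction energies are shifted no more than differences in this class: 0.6 kcal/mol against 0.6 kcal/mol in the median; the counts compare one setting with the other and give no verdict on either level.

This pair: a change of 0.5 kcal/mol in the difference, within the 1.0 kcal/mol that covers eight pairs in ten; no ranking can be given at B3LYP-D3(BJ)/def2-SVP; at ωB97M-V/def2-TZVP the methyl member is the lower.

How often such an estimate holds was counted on some computed cases of the class; for further cases it may hold less often.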